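Look at what stands on the reacting atoms in `C=C[N:6]=[N+:3]=[N-:7].C[C:8]#[C:9]c1cccnc1>>C=C[n:6]1[n:3][n:7][c:8](C)[c:9]1-c1cccnc1`. The step drawn here, read from left to right, is a 1,3-dipolar cycloaddition of an azide to an alkyne. On the left you have two molecules. One is vinyl azide: a chain of three nitrogens, N6, N3 and N7, with a vinyl group on N6, a positive formal charge on N3 and a negative one on N7. The other is an alkyne, and what does it carry? C8 bears a methyl group, and C9 bears a pyridine ring, joined through a ring carbon with one atom between it and the ring nitrogen. Neither alkyne carbon has a hydrogen. And on the right? You have one molecule, a triazole: a five-membered ring of three nitrogens and two carbons, with no formal charges. Which bonds are new? Two, N6-C9 and N7-C8. Which are gone? No pair of bonded atoms comes apart. The triple bond C8-C9 of the alkyne is a ring bond on the product side, and N3-N7 is a ring bond there as well. In the product, the pyridine ring on C9 stands next to the vinyl group on N6, and the methyl group on C8 stands next to N7, which carries no group. The geometries come from B3LYP-D3(BJ)/def2-SVP and stay the same at both levels; the energies are electronic, in the gas phase; each reaction energy is taken between the separate, relaxed molecules of the two sides. For this step the calculation gives a reaction energy of -65.1 kcal/mol at M06-2X/def2-TZVP and of -69.3 kcal/mol at ωB97M-V/def2-TZVP: the reaction energy shifts by -4.2 kcal/mol. For this class (427 counted steps), the median shift is -3.5 kcal/mol and eight of ten fall between -4.5 kcal/mol and -3.1 kcal/mol; among those counted, this step lies inside that span. On a further step of the class, the class's rule gives its reaction energy at ωB97M-V/def2-TZVP as the one at M06-2X/def2-TZVP less 3.5 kcal/mol, with a margin of 1.0 kcal/mol, as far as that span reaches from the median; the margin is on the shift between the two levels alone, not on how accurate either level is. This step by the rule: -65.1 kcal/mol less 3.5 kcal/mol comes to -68.6 kcal/mol, against -69.3 kcal/mol at ωB97M-V/def2-TZVP; 0.7 kcal/mol apart, inside the margin.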